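The question: for the step `C/C(O)=[C:9](O)\[C:7]([OH:8])=[C:1](/C)N>>[H]/[O+:8]=[C-:7]/[C:1](C)(N)/[C:9](O)=C(\C)O`, how high is the barrier, how long are the two bonds to C9 at the transition state, and where on the path does that transition state stand?

The forecaster could see the two structures, the bonds that change, the level and the medium, but it could see no number of the calculation. The structures give the following. In the reactant, C7 carries the hydroxyl oxygen O8 and is double-bonded to C1, and C1 bears a methyl group and an amino group. C9 is joined to C7 by a single bond, carries a hydroxyl group of its own and is double-bonded to a carbon with a methyl group and a hydroxyl group. In the product, C1 is bonded to its methyl group, its amino group, C7 and C9. C7 has only C1 and O8 as neighbours and bears a formal minus charge, while O8 bears a hydrogen and a formal plus charge. C9 keeps its hydroxyl group and its double bond as drawn. So C9-C1 forms and C9-C7 breaks, while C7-O8 rises to a double bond and C7-C1 drops to a single bond.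

The forecaster pictured a three-membered bridged arrangement of C9, C7 and C1 with the double bond disrupted. The forecaster thought the amino group on C1 and the hydroxyl group on C7 could ease the bridging, but it still expected the step to pay for the disrupted double bond and for separating charge. The forecaster judged the product to lie far above the reactant, so it expected a strongly endothermic step. The forecaster concluded that the transition state would be late and would resemble the product. The forecaster expected C9-C1 to be fairly short there, and it expected C9-C7 to be stretched past a normal bond. The forecaster reasoned that the cost of the bridging would set the barrier.

The calculation locates a saddle point with a single imaginary frequency of 317i cm-1, and the path runs in one stage. The forming bond goes from the structure at the saddle point, with a C9-C1 distance of 1.69 Å at the transition state, to a C9-C1 distance of 1.55 Å at the product end of the path. The blind forecast of 1.85 Å for C9-C1 at the transition state is 0.16 Å longer than the calculated value. The breaking bond starts with a C9-C7 distance of 1.46 Å at the reactant end of the path and comes to a C9-C7 distance of 1.71 Å at the transition state. The forecast of 2.05 Å for C9-C7 is 0.34 Å longer than the calculated value.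

The next question is where the saddle point stands on the path. For this, the bond orders are of Wiberg's kind, in the IAO basis and the charges are IAO charges, at B3LYP-D3(BJ)/def2-SVP. The two bonds to C9 carry a C9-C1 bond order of 0.64 at the transition state and a C9-C7 bond order of 0.61. The other two changing bonds carry a C7-O8 bond order of 1.07 and a C7-C1 bond order of 1.12. The charges on the path start with C7 with a charge of 0.08 e at the reactant end of the path and pass through C7 with a charge of -0.18 e at the transition state. Measured against the two ends of the path, C9-C1 has made 70% of its change in bond order, and C9-C7 has made 50% of its change in bond order. C9-C1 is further along than C9-C7 at the transition state, and the pair has a synchronicity of 0.83 at the transition state. On average the two forming and breaking bonds stand at 60% of their change in bond order at the transition state. The blind forecast that the transition state would be late does not hold: this is a central transition state.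

That leaves the energies. Here the level is M06-2X/def2-TZVP//B3LYP-D3(BJ)/def2-SVP in the gas phase and the energies are given in electronic energy, unless something else is named; a barrier is counted from the minimum at the reactant end of the path. The step as a whole comes with a reaction energy in electronic energy between the minima at the two ends of the path at M06-2X/def2-TZVP//B3LYP-D3(BJ)/def2-SVP in the gas phase that comes to 50.7 kcal/mol. As for the climb itself, on the geometries optimised at B3LYP-D3(BJ)/def2-SVP, the saddle point's and those of the minima on both sides, the barrier in electronic energy above the minimum at the reactant end of the path in the gas phase comes to 58.0 kcal/mol at B3LYP-D3(BJ)/def2-SVP, 57.7 kcal/mol at ωB97M-V/def2-TZVP and 59.0 kcal/mol at M06-2X/def2-TZVP. The blind forecast of 62.0 kcal/mol for the barrier in electronic energy above the minimum at the reactant end of the path at M06-2X/def2-TZVP//B3LYP-D3(BJ)/def2-SVP in the gas phase lies 3.0 kcal/mol over the calculated value.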